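`[CH2:5]=[S+:4][O-:1].CN(C)C(=O)C[C:6]#[CH:2]`

S4 stands between two atoms: the methylene end C5 and O1. S4 carries the positive formal charge and O1 the negative one. In the other partner, C2 is the terminal alkyne carbon with its one hydrogen, and C6 bears a methylene group that links it to the carbonyl carbon of the dimethylamide group.

The step as drawn is `[CH2:5]=[S+:4][O-:1].CN(C)C(=O)C[C:6]#[CH:2]>>CN(C)C(=O)C[C:6]1=[CH:2][CH2:5][S:4][O:1]1`.

The step drawn here, read from left to right, is a 1,3-dipolar cycloaddition of a sulfine (a thiocarbonyl oxide) to an alkyne.

C5-C2 forms and O1-C6 forms. C5-S4 drops to a single bond, and C2-C6 is a triple bond on the left and a double bond on the right. The ring of the product has five atoms: C6, C2, C5, S4 and O1.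

How high is the saddle point of this step, and what becomes of that height in each kind of energy and at each level?

A convention comes in here: unless the sentence names something else, read every energy as electronic energy at ωB97M-V/def2-TZVP on geometries from B3LYP-D3(BJ)/def2-SVP in the gas phase and every barrier as measured from the separated molecules. In the calculation, the step has a 20.0 kcal/mol barrier above the separated molecules, in electronic energy at ωB97M-V/def2-TZVP//B3LYP-D3(BJ)/def2-SVP in the gas phase.

What does zero-point energy do to that figure? With it included, the step has a 21.3 kcal/mol barrier above the separated molecules, in electronic energy with zero-point energy at ωB97M-V/def2-TZVP//B3LYP-D3(BJ)/def2-SVP in the gas phase. The same change can be read at the level of the geometries: at B3LYP-D3(BJ)/def2-SVP in the gas phase, electronic energy with zero-point energy in place of electronic energy raises the barrier, counted from the separated molecules, by 1.3 kcal/mol.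

And enthalpy? Here the step has a 20.7 kcal/mol barrier above the separated molecules, in enthalpy at ωB97M-V/def2-TZVP//B3LYP-D3(BJ)/def2-SVP in the gas phase. The matching comparison is this one: at B3LYP-D3(BJ)/def2-SVP in the gas phase, enthalpy in place of electronic energy moves the barrier, counted from the separated molecules, by 0.7 kcal/mol: the two values count as about the same.

Where does free energy place it? With the harmonic treatment, the step has a 34.1 kcal/mol barrier above the separated molecules, in free energy (harmonic, 1 atm) at ωB97M-V/def2-TZVP//B3LYP-D3(BJ)/def2-SVP in the gas phase. Again at the level of the geometries, at B3LYP-D3(BJ)/def2-SVP in the gas phase, free energy (harmonic, 1 atm) in place of electronic energy raises the barrier, counted from the separated molecules, by 14.1 kcal/mol.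

What does the treatment of the low modes change? The treatment after Grimme places the entropy of each vibration between that of a harmonic oscillator and that of a free rotor, the softer the vibration the closer to the rotor, while zero-point energy and enthalpy stay harmonic. Treated this way, the step has a 34.4 kcal/mol barrier above the separated molecules, in free energy (low modes after Grimme, 1 atm) at ωB97M-V/def2-TZVP//B3LYP-D3(BJ)/def2-SVP in the gas phase.

What does the standard state change? For the harmonic treatment, the other standard state brings a 32.2 kcal/mol barrier above the separated molecules, in free energy (harmonic, 1 M) at ωB97M-V/def2-TZVP//B3LYP-D3(BJ)/def2-SVP in the gas phase. For the treatment after Grimme, it brings a 32.5 kcal/mol barrier above the separated molecules, in free energy (low modes after Grimme, 1 M) at ωB97M-V/def2-TZVP//B3LYP-D3(BJ)/def2-SVP in the gas phase.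

What happens on the same geometries at other levels? With the saddle point and the minima on both sides kept as optimised at B3LYP-D3(BJ)/def2-SVP, the barrier in electronic energy above the separated molecules in the gas phase comes to 8.4 kcal/mol at B3LYP-D3(BJ)/def2-SVP, 14.2 kcal/mol at M06-2X/6-311+G(d,p), 7.9 kcal/mol at PBE0-D3(BJ)/def2-SVP, 13.6 kcal/mol at ωB97X-D/def2-SVP and 20.0 kcal/mol at ωB97M-V/def2-TZVP.

Each other level can now be held against the one that made the geometries. With B3LYP-D3(BJ)/def2-SVP as the reference, M06-2X/6-311+G(d,p)//B3LYP-D3(BJ)/def2-SVP gives a barrier, counted from the separated molecules, that is 5.8 kcal/mol higher, in electronic energy in the gas phase. Next in that comparison, with B3LYP-D3(BJ)/def2-SVP as the reference, ωB97X-D/def2-SVP//B3LYP-D3(BJ)/def2-SVP gives a barrier, counted from the separated molecules, that is 5.2 kcal/mol higher, in electronic energy in the gas phase. And in the last comparison, with B3LYP-D3(BJ)/def2-SVP as the reference, PBE0-D3(BJ)/def2-SVP//B3LYP-D3(BJ)/def2-SVP moves the barrier, counted from the separated molecules, by no more than 0.5 kcal/mol, in electronic energy in the gas phase: the two values count as about the same.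

Where does the step lead?

The step shows a reaction energy of -58.9 kcal/mol between the minima at the two ends of the path, in electronic energy at B3LYP-D3(BJ)/def2-SVP in the gas phase.

It shows a reaction energy of -49.0 kcal/mol between the minima at the two ends of the path, in electronic energy at ωB97M-V/def2-TZVP//B3LYP-D3(BJ)/def2-SVP in the gas phase.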